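Where is the alcohol's proton at the saddle point: on its own oxygen, on the carboxylate, or shared between the two? The step as drawn is `O=S(=O)(c1ccccc1)n1ccc([C@H](c2c(F)cccc2F)[OH:2])c1.CC(C)[C:4](=O)[n+:1]1ccc(N2CCCC2)cc1.CC(C)C(=O)[O-:5]>>CC(C)[C:4](=O)[O:2][C@H](c1ccn(S(=O)(=O)c2ccccc2)c1)c1c(F)cccc1F.CC(C)C(=O)[OH:5].c1c[n:1]ccc1N1CCCC1`. The change drawn is an acyl transfer from an acyl pyridinium ion to an alcohol, with a carboxylate taking the proton.

Read the left side. In the substrate, O2 carries H2, and O2 stands on a carbon that also bears one hydrogen, a phenyl ring with fluorine on both carbons next to the point of attachment, and a five-membered pyrrole ring whose nitrogen holds a benzenesulfonyl group. In the isobutyryl pyrrolidinopyridinium, C4 carries a doubly bonded oxygen, an isopropyl group and N1, the positively charged ring nitrogen. A pyrrolidine ring stands on the pyridine carbon opposite N1. The isobutyrate brings O5, with a negative charge.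

The drawn structures give the work to do. At the acyl carbon, O2-C4 forms and C4-N1 breaks. At the proton, O2-H2 breaks and H2-O5 forms. How long is each of these bonds at the transition state, and what bond order does each carry?

Take H2. The optimised transition state has O2-H2 of length 1.24 Å in the transition structure and H2-O5 measuring 1.18 Å in the transition state. Beside these stand O2-H2 measuring 1.01 Å at the path's reactant end and H2-O5 measuring 0.98 Å at the path's product end. GFN2-xTB provided the bond orders, of Wiberg's kind. For the proton, the calculation gives a bond order of 0.37 for O2-H2 at the transition state and a bond order of 0.46 for H2-O5.

Now C4. Here the saddle point shows an O2-C4 length of 1.95 Å at the saddle point and C4-N1 measuring 1.54 Å at the saddle. Beside these stand O2-C4 measuring 1.36 Å at the path's product end and C4-N1 measuring 1.46 Å at the start of the path. The same structure carries a bond order of 0.35 for O2-C4 in the transition state and a bond order of 0.82 for C4-N1.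

What is the barrier, and where does the step finish? Both energies and geometries were produced by OrbMol v2, which is a neural network potential. The potential stands in for ωB97M-V with def2-TZVPD. Each electronic energy holds a correction from a small network trained on like steps at the potential's target DFT level. Energies are gas-phase electronic energy, measured from the path's first minimum; at the start of the path the molecules form one complex. The calculation arrives at a barrier that comes to 11.9 kcal/mol. The step has an energy of reaction of -15.6 kcal/mol between the two end minima, the products staying together as one complex. The start is one located arrangement of the partners, in one conformer, which need not be the lowest. Electronic energies hold no zero-point energy, and a hydrogen moves in this step. The path ends with the pyridine off the carbon, and a shallow adduct in between cannot be ruled out at the reference level.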